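How high is the barrier of this step, `COC[c:7]1o[cH:3][cH:9][cH:6]1.C[N:2]=[O:1]>>COC[C@:7]12O[C@H:3]([CH:9]=[CH:6]1)[O:1][N:2]2C`, and what does its transition state look like?

On first sight of the structures, the forecaster thought that the five-membered ring would be a reluctant reaction partner. Before we follow that thought, let us settle what we are looking at.

The step drawn here, read from left to right, is a hetero-Diels-Alder reaction of a diene with a heterodienophile.

Partner A is `COC[c:7]1[cH:6][cH:9][cH:3]o1`, which bears C3, C6, C7 and C9, and partner B is `C[N:2]=[O:1]`, which bears O1 and N2.

Read the drawing with me. C7 carries the methoxymethyl group and C3 carries a hydrogen, and both are bonded to the ring oxygen. Two bonds form, C7-N2 and C3-O1. C6-C9 rises to a double bond, while C7-C6 and C9-C3 drop to single bonds. N2-O1 drops to a single bond as well. The ring oxygen stays bonded to both C7 and C3, so it ends up as a bridge.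

Now the forecaster's reasoning can go on. The forecaster reasoned that the cycloaddition would cost partner A its ring stabilization and push the barrier up. It reasoned that the polarized, electron-poor nitroso group of partner B would pull the barrier down. The forecaster judged that the barrier should lie beneath that of this ring with a plain alkene and above that of a nitroso compound with an open-chain diene.

The forecaster then turned to the two new bonds. It expected the electrophilic nitrogen to engage the electron-rich carbon C7 more fully. C7-N2 should therefore be the shorter forming bond, though the methoxymethyl group on C7 should keep it from being very short. C3-O1 was expected to stay longer. The forecaster reasoned that a reactive dienophile and an exothermic reaction would place the transition state on the early side, with both forming bonds still long.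

You asked two things, so let us take the geometry before the height, and let us leave the forecast for the calculation.

The path runs in one stage. The transition state is the exo one, and its reacting atoms form a ring of six.

Start with the bond to nitrogen. The optimised structure has a C7-N2 distance of 1.80 Å at the transition state. The forecast of 2.10 Å for C7-N2 is 0.30 Å longer than the calculated value. The path ends with a C7-N2 distance of 1.50 Å at the product end of the path.

Next comes the bond to oxygen, where the calculation places a C3-O1 distance of 2.06 Å at the transition state. The forecast of 2.25 Å for C3-O1 is 0.19 Å longer than the calculated value. The product then carries a C3-O1 distance of 1.44 Å at the product end of the path.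

Lengths are only part of the answer, and bond orders tell us how far each change has gone. The bond orders are of Wiberg's kind, in the IAO basis and the charges are IAO charges, at B3LYP-D3(BJ)/def2-SVP. The two forming bonds show a bond order of 0.61 for C7-N2 at the transition state and a bond order of 0.40 for C3-O1. Inside partner A we meet a bond order of 1.67 for C6-C9, a bond order of 1.15 for C7-C6 and a bond order of 1.20 for C9-C3. Partner B contributes a bond order of 1.31 for N2-O1.

How far have the two forming bonds come, then? C7-N2 stands at 64% of its change in bond order, and C3-O1 stands at 42% of its change in bond order. The two forming bonds have made 53% of their change in bond order on average, with a synchronicity of 0.79 at the transition state. The blind forecast that the transition state would be early does not hold: the saddle point is central.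

Before any energies come in, we need their terms: the level is ωB97M-V/def2-TZVP//B3LYP-D3(BJ)/def2-SVP in the gas phase and the energies are given in electronic energy, unless something else is named; a barrier is counted from the separated molecules.

Look at the frontier orbitals next. The pair that faces each other across the gap is the HOMO of partner A at -6.2 eV at B3LYP-D3(BJ)/def2-SVP and the LUMO of partner B at -2.3 eV at B3LYP-D3(BJ)/def2-SVP. The gap from the HOMO of partner B to the LUMO of partner A at B3LYP-D3(BJ)/def2-SVP, 6.3 eV, is larger than the gap from the HOMO of partner A to the LUMO of partner B at B3LYP-D3(BJ)/def2-SVP, 3.9 eV.

Does charge move between the partners on the way up? Partner A has given up 0.32 e of charge at the transition state, and partner B has taken up 0.32 e of charge at the transition state. On the atoms of partner B, the calculation has O1 with a charge of -0.23 e at the reactant end of the path and O1 with a charge of -0.38 e at the transition state.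

What does it cost to bend each partner into its transition-state shape? The electronic distortion energy of partner A at B3LYP-D3(BJ)/def2-SVP in the gas phase, 31.7 kcal/mol, is larger than that of partner B, 8.5 kcal/mol. Against that cost stands an electronic interaction energy of -23.8 kcal/mol between the two distorted partners at the transition state at B3LYP-D3(BJ)/def2-SVP in the gas phase.

The step as a whole comes with a reaction energy in electronic energy between the separate, relaxed molecules of the two sides at ωB97M-V/def2-TZVP//B3LYP-D3(BJ)/def2-SVP in the gas phase that comes to -7.2 kcal/mol.

That leaves the height you asked about. A first figure for the climb is a barrier of 16.3 kcal/mol in electronic energy above the separated molecules at B3LYP-D3(BJ)/def2-SVP in the gas phase. The figure that answers your question is a barrier of 22.3 kcal/mol in electronic energy above the separated molecules at ωB97M-V/def2-TZVP//B3LYP-D3(BJ)/def2-SVP in the gas phase. The blind forecast of 15.0 kcal/mol for the barrier in electronic energy above the separated molecules at ωB97M-V/def2-TZVP//B3LYP-D3(BJ)/def2-SVP in the gas phase lies 7.3 kcal/mol under the calculated value.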